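`C/[N:9]=[C:4](C)/[CH:3]=[C:6](/C)[O:7][C:1](C)=O`

Methyl groups sit on N9, C4, C6 and C1 in the step as drawn, `C/[N:9]=[C:4](C)/[CH:3]=[C:6](/C)[O:7][C:1](C)=O>>C[N:9](/[C:4](C)=[CH:3]\[C:6](C)=[O:7])[C:1](C)=O`. As drawn, from left to right, this step is a 1,5-shift of an acyl group from oxygen to nitrogen. The reactant is an open chain with no formal charge on any atom. N9 carries its methyl group and a double bond to C4. C4 carries its own methyl group and a single bond to C3, and C3 bears the one hydrogen among the reacting atoms. C3 is double-bonded to C6, and C6 holds a methyl group and O7. O7 is the ester oxygen of an enol ester: it links C6 to C1, the carbon of an acetyl group. C1 holds a methyl group and a carbonyl oxygen, and both stay on C1 on the two sides of the arrow. Read along the backbone, the atoms run N9, C4, C3, C6, O7, with the acetyl group on the oxygen end and a methyl group on the nitrogen end. C1 is the atom that changes partner. The new bond N9-C1 forms, and O7-C1 breaks. Four bonds of the backbone change their order as drawn: C4-C3 rises to a double bond, C6-O7 rises to a double bond, N9-C4 drops to a single bond, and C3-C6 drops to a single bond. In the product, N9 is an amide nitrogen bearing three carbons, and O7 is the oxygen of a ketone at C6. Gas phase, electronic energies, barriers from the reactant at its lowest located minimum; the geometries come from B3LYP-D3(BJ)/def2-SVP. +0.9 kcal/mol: by so much this step's barrier moves from B3LYP-D3(BJ)/def2-SVP, 5.9 kcal/mol, to B3LYP-D3(BJ)/def2-TZVP, 6.8 kcal/mol. Over 64 steps of the class, computed alike, that change has a median of +1.7 kcal/mol; its middle eight tenths run from +0.7 kcal/mol to +2.5 kcal/mol: this step lies inside that span. A next step of this class computed alike: its barrier at B3LYP-D3(BJ)/def2-SVP plus the class's median, give or take 1.0 kcal/mol, is what to expect at B3LYP-D3(BJ)/def2-TZVP: it held in eight of ten or more of these steps. This step's own sum, 7.6 kcal/mol, misses its barrier at B3LYP-D3(BJ)/def2-TZVP by 0.8 kcal/mol: within the allowance.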